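Look at what is drawn before you think about energies. The first molecule is `FC(F)(F)[C:8]#[N+:4][O-:5]`: a trifluoromethyl group sits on C8, C8 is joined to N4, and N4 carries O5. The second is `C[C:7](C)=[CH:3]c1ncco1`: C7 bears two methyl groups, C3 bears one hydrogen and an oxazolyl ring, and a double bond joins C7 to C3. So you have a three-atom unit with two ends, C8 and O5, and a double bond with two ends, C7 and C3.

How many ways can these ends meet? Two. On the methyl-bearing carbon at carbon path, C8-C7 forms and O5-C3 forms, which gives `C[C:7]1(C)[C:8](C(F)(F)F)=[N:4][O:5][C@@H:3]1c1ncco1`. On the methyl-bearing carbon at oxygen path, C8-C3 forms and O5-C7 forms, which gives `C[C:7]1(C)[O:5][N:4]=[C:8](C(F)(F)F)[C@H:3]1c1ncco1`. Count the ring atoms in either product and you reach five: O5, N4, C8 and the two carbons of the old double bond. On either path C7-C3 drops to a single bond and C8-N4 drops from a triple to a double bond. The products differ in what stands next to C7: in one it is bonded to C8, the carbon bearing the trifluoromethyl group, and in the other it is bonded to O5.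

What would you guess from the structures alone? The forecaster reasoned that C8 with its trifluoromethyl group should stay away from C7 with its two methyl groups. It reasoned that the small O5 would be the end best able to approach C7. The forecaster thought that the methyl groups would raise the electron density at C3, and that the electron-poor C8 would prefer to bond there. The forecaster thought that the product with O5 on C7 would be the more relaxed ring, and that some of that relief would appear at the transition state. The forecaster expected that the methyl-bearing carbon at oxygen path would have the lower barrier. It also guessed a size for the gap between the two barriers.

Unless the sentence names something else, read every energy as electronic energy at ωB97M-V/def2-TZVP on geometries from B3LYP-D3(BJ)/def2-SVP in the gas phase and every barrier as measured from the separated molecules. The blind forecast that the methyl-bearing carbon at oxygen path would have the lower barrier holds: the barrier in electronic energy above the separated molecules at ωB97M-V/def2-TZVP//B3LYP-D3(BJ)/def2-SVP in the gas phase on the methyl-bearing carbon at carbon path, 14.2 kcal/mol, is higher than that on the methyl-bearing carbon at oxygen path, 11.8 kcal/mol. As for the size of the gap, the blind forecast of 3.0 kcal/mol for the gap by which the methyl-bearing carbon at oxygen path would lie below the other, both barriers taken in electronic energy above the separated molecules at ωB97M-V/def2-TZVP//B3LYP-D3(BJ)/def2-SVP in the gas phase, came out 0.6 kcal/mol too large, which counts as a hit.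

Now walk each path up to its saddle point. What do the forming bonds look like there? By bond order is meant the Wiberg bond order in the IAO basis, by charge the IAO charge, at B3LYP-D3(BJ)/def2-SVP. Take one fork, and the optimised structure has C8-C7 at 2.18 Å and O5-C3 at 2.48 Å at the transition state of the methyl-bearing carbon at carbon path. Its rival has C8-C3 at 2.22 Å and O5-C7 at 2.40 Å at the transition state of the methyl-bearing carbon at oxygen path. In each of these saddle points the reacting atoms form a ring of five atoms. How far along the path do these structures stand? The transition state is early in both paths.

Where does that leave the two paths? The methyl-bearing carbon at oxygen path is favoured over the methyl-bearing carbon at carbon path, of the paths computed, and the barrier in electronic energy above the separated molecules at ωB97M-V/def2-TZVP//B3LYP-D3(BJ)/def2-SVP in the gas phase of the methyl-bearing carbon at oxygen path lies 2.4 kcal/mol below that of the methyl-bearing carbon at carbon path.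

What sets the two transition states apart? Charges are the next thing to look at. The charge on C8 at the transition state of the methyl-bearing carbon at carbon path, -0.06 e, and that at the transition state of the methyl-bearing carbon at oxygen path, -0.04 e, are about the same. The remaining atoms of the forming bonds show a charge of -0.28 e on O5 at the transition state of the methyl-bearing carbon at carbon path, a charge of 0.05 e on C7 and a charge of -0.15 e on C3. The same atoms on the rival path show a charge of -0.30 e on O5 at the transition state of the methyl-bearing carbon at oxygen path, a charge of 0.11 e on C7 and a charge of -0.20 e on C3.

And the products at the end of each path? The reaction energy in electronic energy between the separate, relaxed molecules of the two sides at ωB97M-V/def2-TZVP//B3LYP-D3(BJ)/def2-SVP in the gas phase on the methyl-bearing carbon at oxygen path, -55.2 kcal/mol, is lower than that on the methyl-bearing carbon at carbon path, -50.8 kcal/mol. Put all of this beside one last comparison: the barrier in electronic energy above the separated molecules at B3LYP-D3(BJ)/def2-SVP in the gas phase on the methyl-bearing carbon at carbon path, 7.9 kcal/mol, and that on the methyl-bearing carbon at oxygen path, 7.2 kcal/mol, are about the same.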